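`[C:1](/[O:8][CH2:3][CH:4]=[CH2:2])(=[CH:9]\C/N=C(/Nc1ncc(Br)cc1)S)c1ccc(F)cc1`

What barrier, and which lengths of C2-C9 and C3-O8 at the saddle, belong to the step `[C:1](/[O:8][CH2:3][CH:4]=[CH2:2])(=[CH:9]\C/N=C(/Nc1ncc(Br)cc1)S)c1ccc(F)cc1>>c1c(ccc([C:1](=[O:8])[C@@H:9]([CH2:2][CH:4]=[CH2:3])C/N=C(\S)Nc2ccc(cn2)Br)c1)F`?

On seeing the structures, the forecaster pictured six atoms joined in one cyclic array, with an enol ether that would become an aryl ketone bearing a terminal alkene. Read left to right, the step is the Claisen rearrangement of an allyl enol ether. In the drawn reactant O8 joins C1 to C3, C1 bears the fluorophenyl ring, and C9 bears the chain with the bromopyridine ring. In the drawn product C1 is a ketone carbon, C9 bears C2, and C3 is the terminal carbon of an alkene. C2-C9 forms and C3-O8 breaks. O8-C1 turns into a double bond and C1-C9 becomes a single bond. C4-C3 becomes double and C2-C4 drops to a single bond.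

The forecaster reasoned that the gain of a carbonyl group would make the step strongly exothermic. It concluded that the transition state should come early. For the barrier, the forecaster reasoned from the unsubstituted parent. It reasoned that the fluorophenyl ring on C1 would stabilise the emerging carbonyl through conjugation and would lower the barrier. It thought the alkyl substituent on C9 would help a little. It judged that contacts of the remote chain in the reactant could add slightly to the barrier. The forecaster concluded that the barrier would lie somewhat below the parent's. For the geometry, the forecaster pictured a dissociative transition state. It reasoned that the aryl group would favour a looser structure and would stretch C3-O8 a bit beyond its length in the parent. The forecaster expected C2-C9 to stay long, since a substituted terminus and an early transition state should keep C2 and C9 apart.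

Now the calculation. OrbMol v2 (a neural network potential) yielded both energies and geometries. Counting starts at the starting minimum, in gas-phase electronic energy, unless said otherwise. The step comes with a -22.1 kcal/mol reaction energy from start to end of the path. Next comes a 30.7 kcal/mol barrier, and the blind forecast of 26.5 kcal/mol for the barrier lay 4.2 kcal/mol too low. The path began from one initial conformer.

The geometry is the second half of the answer, and the breaking bond comes up here. The calculation returns C3-O8 at 1.42 Å at the path's start and C3-O8 measuring 1.85 Å in the transition structure. The forecast of 2.00 Å for C3-O8 ended up 0.15 Å too long.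

Wiberg bond orders were taken from GFN2-xTB. The breaking bond carries a bond order of 0.50 for C3-O8 at the saddle. On the side of the oxygen, the computed structure shows a bond order of 1.33 for O8-C1 and a bond order of 1.43 for C1-C9. On the allyl side, it has a bond order of 1.34 for C4-C3 and a bond order of 1.55 for C2-C4. The forming bond comes with a bond order of 0.34 for C2-C9.

The last length belongs to the new bond, which appears as C2-C9 measuring 1.54 Å at the path's product end and as C2-C9 measuring 2.20 Å in the transition structure. The guess of 2.35 Å for C2-C9 came out 0.15 Å too long. The potential approximates ωB97M-V/def2-TZVPD. The energy of the saddle point was lowered by three tenths of a kcal/mol, a shift fitted to DFT on related steps.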